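`CC[C@H:2]([CH:9]=[CH2:4])[N+:1](C)(C)[O-:7]`

Notes to self on this step. C2 carries an ethyl group, one hydrogen, the vinyl unit C9=C4 and the nitrogen N1. N1 carries two methyl groups and O7, with a formal plus on N1 and a formal minus on O7. C4 is a bare terminal methylene, the far end of the vinyl unit.

The reaction as drawn: `CC[C@H:2]([CH:9]=[CH2:4])[N+:1](C)(C)[O-:7]>>CC/[CH:2]=[CH:9]\[CH2:4][O:7][N:1](C)C`.

As drawn, from left to right, this step is a [2,3]-Meisenheimer rearrangement of an allylic amine oxide.

Reading across the arrow, C4-O7 forms, C2-N1 breaks, C9-C2 gains double-bond character and C4-C9 drops to a single bond. N1 stays on O7, and the drawn product is the cis alkene.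

Now the forecaster's view from the structures alone. The forecaster reasoned that the ammonium nitrogen would make C2 a good carbon to detach from. It reasoned that the ethyl group would stabilize partial positive character at C2. The forecaster expected the oxygen to reach the unsubstituted end C4 easily. The forecaster concluded that the shift should be an easy one. The forecaster pictured the reactant as a zwitterion with a weak dative nitrogen-oxygen bond. It reasoned that trading a carbon-nitrogen bond and the charge separation for a carbon-oxygen bond should release energy.

Time for the energies. The level is ωB97M-V/def2-TZVP//B3LYP-D3(BJ)/def2-SVP in the gas phase, the energies are given in electronic energy and a barrier is counted from the reactant at its lowest located minimum, unless something else is named.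

The climb comes out as a 24.9 kcal/mol barrier in electronic energy above the reactant at its lowest located minimum at ωB97M-V/def2-TZVP//B3LYP-D3(BJ)/def2-SVP in the gas phase. The blind forecast of 18.0 kcal/mol for the barrier in electronic energy above the reactant at its lowest located minimum at ωB97M-V/def2-TZVP//B3LYP-D3(BJ)/def2-SVP in the gas phase came out 6.9 kcal/mol too low.

The same saddle point carries other numbers too, one for each kind of energy. Next in line is a 23.7 kcal/mol barrier in electronic energy with zero-point energy above the reactant at its lowest located minimum at ωB97M-V/def2-TZVP//B3LYP-D3(BJ)/def2-SVP in the gas phase. The enthalpy of activation is the enthalpy of the saddle point minus that of the reactant: electronic energy plus the zero-point and thermal terms. For that quantity the calculation has a 23.5 kcal/mol barrier in enthalpy above the reactant at its lowest located minimum at ωB97M-V/def2-TZVP//B3LYP-D3(BJ)/def2-SVP in the gas phase. Then comes a 24.0 kcal/mol barrier in free energy (harmonic, 1 atm) above the reactant at its lowest located minimum at ωB97M-V/def2-TZVP//B3LYP-D3(BJ)/def2-SVP in the gas phase. Treating the low modes differently yields a 23.9 kcal/mol barrier in free energy (low modes after Grimme, 1 atm) above the reactant at its lowest located minimum at ωB97M-V/def2-TZVP//B3LYP-D3(BJ)/def2-SVP in the gas phase. Changing the standard state brings a 24.0 kcal/mol barrier in free energy (harmonic, 1 M) above the reactant at its lowest located minimum at ωB97M-V/def2-TZVP//B3LYP-D3(BJ)/def2-SVP in the gas phase and a 23.9 kcal/mol barrier in free energy (low modes after Grimme, 1 M) above the reactant at its lowest located minimum at ωB97M-V/def2-TZVP//B3LYP-D3(BJ)/def2-SVP in the gas phase.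

The count also has a second starting point, the end of the path itself, and there the calculation has a 21.8 kcal/mol barrier in electronic energy above the minimum at the reactant end of the path at ωB97M-V/def2-TZVP//B3LYP-D3(BJ)/def2-SVP in the gas phase.

Last, where the step leads. The step shows a reaction energy of -15.0 kcal/mol in electronic energy between the minima at the two ends of the path at ωB97M-V/def2-TZVP//B3LYP-D3(BJ)/def2-SVP in the gas phase. The geometry method gives a reaction energy of -18.4 kcal/mol in electronic energy between the minima at the two ends of the path at B3LYP-D3(BJ)/def2-SVP in the gas phase. The end points have a reaction energy of -11.9 kcal/mol in electronic energy between the reactant and the product, each at its lowest located minimum at ωB97M-V/def2-TZVP//B3LYP-D3(BJ)/def2-SVP in the gas phase. The blind forecast of -27.0 kcal/mol for the reaction energy in electronic energy between the reactant and the product, each at its lowest located minimum at ωB97M-V/def2-TZVP//B3LYP-D3(BJ)/def2-SVP in the gas phase came out 15.1 kcal/mol too low.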